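`FC(F)(F)[C:4]#[N+:8][O-:7].C[C:9](C)=[CH:2]C=O`

Notes to self. The ring in which the bonds change has five atoms at the saddle point: C4, N8 and O7 from one molecule, C2 and C9 from the other. The whole step is `FC(F)(F)[C:4]#[N+:8][O-:7].C[C:9](C)=[CH:2]C=O>>C[C:9]1(C)[C:4](C(F)(F)F)=[N:8][O:7][C@H:2]1C=O`. The three-atom partner is `FC(F)(F)[C:4]#[N+:8][O-:7]`, with a trifluoromethyl group on C4, a formal positive charge on N8 and a formal negative charge on O7. The alkene partner is `C[C:9](C)=[CH:2]C=O`: C9 bears two methyl groups, C2 bears one hydrogen and the aldehyde group. At the saddle point the aldehyde's carbonyl group is s-cis to the reacting double bond beside it.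

Reading the drawn structures: C4-C9 forms and O7-C2 forms. C4-N8 drops to a double bond, and C9-C2 drops to a single bond. The product `C[C:9]1(C)[C:4](C(F)(F)F)=[N:8][O:7][C@H:2]1C=O` is a five-membered heterocycle with the two methyl groups next to the carbon that bears the trifluoromethyl group, and the aldehyde next to the ring oxygen.

The saddle point and the minima on both sides were optimised at B3LYP-D3(BJ)/def2-SVP in the gas phase; every other level is a single point on those structures. What I want to have at hand later: how high is the barrier at the geometry's own level, by how much does the number differ at each of the other levels, and in which direction?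

Convention for these notes: energies are given in electronic energy at B3LYP-D3(BJ)/def2-SVP in the gas phase, unless something else is named, and a barrier is counted from the separated molecules.

Shifts, starting with the level that shares its functional with the geometry's own: in electronic energy in the gas phase, the change from B3LYP-D3(BJ)/def2-SVP to B3LYP-D3(BJ)/def2-TZVP//B3LYP-D3(BJ)/def2-SVP raises the barrier, counted from the separated molecules, by 3.9 kcal/mol. Next come the two single points that share a second functional. For one of the pair, in electronic energy in the gas phase, the change from B3LYP-D3(BJ)/def2-SVP to M06-2X/6-31G(d)//B3LYP-D3(BJ)/def2-SVP raises the barrier, counted from the separated molecules, by 3.1 kcal/mol. For its companion, in electronic energy in the gas phase, the change from B3LYP-D3(BJ)/def2-SVP to M06-2X/6-311+G(d,p)//B3LYP-D3(BJ)/def2-SVP raises the barrier, counted from the separated molecules, by 4.8 kcal/mol. Then the two levels that are left. For the one that has the geometry's basis set, in electronic energy in the gas phase, the change from B3LYP-D3(BJ)/def2-SVP to ωB97X-D/def2-SVP//B3LYP-D3(BJ)/def2-SVP raises the barrier, counted from the separated molecules, by 4.1 kcal/mol. For the remaining level, in electronic energy in the gas phase, the change from B3LYP-D3(BJ)/def2-SVP to ωB97M-V/def2-TZVP//B3LYP-D3(BJ)/def2-SVP raises the barrier, counted from the separated molecules, by 5.5 kcal/mol.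

Now the barriers themselves, in the same order. The optimisation level itself yields an 8.3 kcal/mol barrier in electronic energy above the separated molecules at B3LYP-D3(BJ)/def2-SVP in the gas phase. The single point next in line comes out as a 12.2 kcal/mol barrier in electronic energy above the separated molecules at B3LYP-D3(BJ)/def2-TZVP//B3LYP-D3(BJ)/def2-SVP in the gas phase. After that I have an 11.4 kcal/mol barrier in electronic energy above the separated molecules at M06-2X/6-31G(d)//B3LYP-D3(BJ)/def2-SVP in the gas phase. Its companion returns a 13.1 kcal/mol barrier in electronic energy above the separated molecules at M06-2X/6-311+G(d,p)//B3LYP-D3(BJ)/def2-SVP in the gas phase. Then comes a 12.4 kcal/mol barrier in electronic energy above the separated molecules at ωB97X-D/def2-SVP//B3LYP-D3(BJ)/def2-SVP in the gas phase. The list of barriers closes with a 13.8 kcal/mol barrier in electronic energy above the separated molecules at ωB97M-V/def2-TZVP//B3LYP-D3(BJ)/def2-SVP in the gas phase.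

Reaction energies, same order again. At the optimisation level the calculation finds a reaction energy of -41.1 kcal/mol in electronic energy between the separate, relaxed molecules of the two sides at B3LYP-D3(BJ)/def2-SVP in the gas phase. The next entry is a reaction energy of -36.6 kcal/mol in electronic energy between the separate, relaxed molecules of the two sides at B3LYP-D3(BJ)/def2-TZVP//B3LYP-D3(BJ)/def2-SVP in the gas phase. Then there is a reaction energy of -54.4 kcal/mol in electronic energy between the separate, relaxed molecules of the two sides at M06-2X/6-31G(d)//B3LYP-D3(BJ)/def2-SVP in the gas phase. Beside it stands a reaction energy of -51.8 kcal/mol in electronic energy between the separate, relaxed molecules of the two sides at M06-2X/6-311+G(d,p)//B3LYP-D3(BJ)/def2-SVP in the gas phase. The fifth entry is a reaction energy of -48.9 kcal/mol in electronic energy between the separate, relaxed molecules of the two sides at ωB97X-D/def2-SVP//B3LYP-D3(BJ)/def2-SVP in the gas phase. The sixth is a reaction energy of -50.7 kcal/mol in electronic energy between the separate, relaxed molecules of the two sides at ωB97M-V/def2-TZVP//B3LYP-D3(BJ)/def2-SVP in the gas phase.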